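`N#Cc1cccc([C@H:8]2[CH:2]=[CH:1][S:3]2)c1>>N#Cc1cccc(/[CH:8]=[CH:2]/[CH:1]=[S:3])c1`

`Fc1ccc([C@H:8]2[CH:2]=[CH:1][S:3]2)cc1>>Fc1ccc(/[CH:8]=[CH:2]/[CH:1]=[S:3])cc1`

Read from left to right, both reactions drawn here are of one class: each is a four-electron ring opening of a 2H-thiete.

The single change between the two structures lies in the aryl group: the 3-cyanophenyl member carries a cyano group at the meta position of its benzene ring, and the 4-fluorophenyl member carries a fluorine atom at the para position of its benzene ring. Each reactant contains a four-membered ring of one sulfur atom and three carbon atoms. The ring runs from S3 through C1 and C2 to C8 and back to S3; C1 and C2 share a double bond, and C8 is the saturated ring carbon, bearing one hydrogen and the aryl group. In both members S3-C8 breaks and the ring opens. C2-C8 rises to a double bond, C1-C2 drops to a single bond, and S3-C1 rises to a double bond. The aryl group is attached directly to C8, an atom that loses its bond to S3, and the substituent that differs sits on that aryl ring, further off from the reacting atoms. Each product is an open-chain thioaldehyde: the aryl group stands on C8 of a trans C8-C2 double bond, and C1 carries the carbon-sulfur double bond to S3.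

All barriers here come from one level, B3LYP-D3(BJ)/def2-SVP, in the gas phase; no structure is optimised anew for the other kind of energy: geometries and harmonic frequencies are those of B3LYP-D3(BJ)/def2-SVP; gaps of 1.0 kcal/mol or less are left uncalled; both members' barriers are counted from the reactant at its lowest located minimum; a free energy here means 298.15 K and an ideal gas at 1 atm for every molecule.

The 3-cyanophenyl member's barrier stands at 16.0 kcal/mol and the 4-fluorophenyl member's at 14.0 kcal/mol in electronic energy: the two lie 2.0 kcal/mol apart, and the 4-fluorophenyl member has the lower barrier.

In free energy, the 3-cyanophenyl member has a barrier of 15.3 kcal/mol and the 4-fluorophenyl member one of 13.5 kcal/mol, a gap of 1.8 kcal/mol with the 4-fluorophenyl member as the lower.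

With the change of the kind of energy the 3-cyanophenyl member's barrier moves by -0.7 kcal/mol and the 4-fluorophenyl member's by -0.5 kcal/mol; with its sign, as the 4-fluorophenyl member's barrier less the 3-cyanophenyl member's, the gap reads -2.0 kcal/mol and then -1.8 kcal/mol: a move of 0.2 kcal/mol.

For the 114 pairs counted in this class, which 91 reactions make up, a gap moves by 0.2 kcal/mol in the median where a barrier moves by 1.2 kcal/mol (sizes alone), and by 0.5 kcal/mol or less in eight pairs of ten; 72 of the pairs have a gap that is called in electronic energy: in free energy the order is kept in 69 of these, turned round in none and too close to call in 3; the count takes in this pair too.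

With a further pair of the class in view, the estimate of the gap in free energy is the gap in electronic energy, to within 0.5 kcal/mol in eight cases of ten; against a gap's 0.2 kcal/mol, a barrier's own median move is 1.2 kcal/mol: twice as much or more; none of these numbers says how accurate the harmonic treatment is.

This pair's gap moves by 0.2 kcal/mol, within the allowance of 0.5 kcal/mol; the pair's order holds: the 4-fluorophenyl member has the lower barrier in electronic energy and in free energy.

How often such an estimate holds was counted on some computed cases of the class; for further cases it may hold less often.

Outside that comparison, on the same geometries, the more reliable ωB97M-V/def2-TZVP gives electronic barriers of 23.5 kcal/mol for the 3-cyanophenyl member and 21.6 kcal/mol for the 4-fluorophenyl member.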